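In `OC1[CH:5]([CH:3]=[CH2:8])[CH:9]1[NH2:2]>>[H]/[N:2]=[CH:9]/C(O)/[CH:5]=[CH:3]\[CH3:8]` one bond has to be made, C8-H2, and two have to be broken, N2-H2 and C9-C5. The bonds that change in this step: a carbon-hydrogen bond forms, a carbon-carbon bond breaks, a hydrogen-nitrogen bond breaks, a carbon-carbon single bond becomes a double bond, a carbon-nitrogen single bond becomes a double bond and a carbon-carbon double bond becomes a single bond; the members of its class, steps that start from one molecule, drawn from two public data sets and recomputed here, share this pattern. For the class it counts which bonds change and which of them share an atom, nothing else in the molecule; no member has more than 10 non-hydrogen atoms. The reactant `[CH2:8]=[CH:3][CH:5]1[CH:9]([NH2:2])C1O` is a cyclopropane whose three ring carbons are C5, C9 and an unlabelled carbon bearing a hydroxyl group. C5 bears a vinyl group, with C3 as its inner carbon and C8 as its terminal methylene carbon. C9 bears an amino group through N2, and H2 is one of the two hydrogens on that nitrogen. As drawn, C5, C9 and C3 each carry one hydrogen, and C8 carries two. At the saddle point the reacting atoms N2, H2, C8, C3, C5 and C9 form a ring of six atoms. Loss of C9-C5 opens the three-membered ring. C9-N2 rises to a double bond, C5-C3 rises to a double bond and C8-C3 drops to a single bond. The product `[H]/[N:2]=[CH:9]/C(O)/[CH:5]=[CH:3]\[CH3:8]` is an open chain: an imine whose nitrogen N2 bears one hydrogen, with a methyl group at C8. Geometries from B3LYP-D3(BJ)/def2-SVP; on them electronic energies in the gas phase, barriers from the minimum at the reactant end of the path. This step's barrier reads 21.9 kcal/mol at B3LYP/def2-SVP and 20.9 kcal/mol at B3LYP-D3(BJ)/def2-SVP, a move by -1.0 kcal/mol. In its class, 62 steps computed alike, the same change comes to -0.8 kcal/mol in the median and to between -1.5 kcal/mol and -0.2 kcal/mol in eight of ten: this step lies inside that span. What carries over to a next step computed alike is the barrier at B3LYP/def2-SVP plus the class's median, with an allowance of 0.7 kcal/mol, as an estimate of the barrier at B3LYP-D3(BJ)/def2-SVP: in the class itself that held for eight of ten or more of the steps. If nothing is added, this step's barrier at B3LYP/def2-SVP is 1.0 kcal/mol off the one at B3LYP-D3(BJ)/def2-SVP; once the median is added the distance is 0.2 kcal/mol (the sum: 21.1 kcal/mol): within the allowance. This step is one of the 62 steps counted.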